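In `CS[C:4](=[S:6])[O:7][C:1]1([CH:3](F)F)CCCC1>>CS[C:4]([SH:6])=[O:7].F[C:3](F)=[C:1]1CCCC1`, three bonds are made or broken: H3-S6 forms, while H3-C3 and C1-O7 break. C3-C1 rises to a double bond, O7-C4 rises to a double bond and C4-S6 drops to a single bond. S6 takes the hydrogen H3 from the difluoromethyl carbon C3, and O7 parts from the ring carbon C1. As drawn, from left to right, this step is a Chugaev elimination. At the saddle point the reacting atoms H3, S6, C4, O7, C1 and C3 form a ring of six atoms.

The saddle point and the minima on both sides were optimised at B3LYP-D3(BJ)/def2-SVP, and each further level discussed below is a single point on those geometries. What does this one saddle point cost at the geometry's own level, what does each further level give for the same structures, and how large is each shift?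

For the energies that now enter, energies are given in electronic energy at B3LYP-D3(BJ)/def2-SVP in the gas phase and a barrier is counted from the reactant at its lowest located minimum, unless something else is named. The calculation gives a 39.2 kcal/mol barrier at B3LYP-D3(BJ)/def2-SVP in the gas phase, in electronic energy, above the reactant at its lowest located minimum. The step as a whole carries a reaction energy of 16.0 kcal/mol at B3LYP-D3(BJ)/def2-SVP in the gas phase, in electronic energy, between the separate, relaxed molecules of the two sides.

The basis set is the one thing that separates B3LYP-D3(BJ)/6-31G(d) from the geometry's level. The single point on these structures yields a 39.7 kcal/mol barrier at B3LYP-D3(BJ)/6-31G(d)//B3LYP-D3(BJ)/def2-SVP in the gas phase, in electronic energy, above the reactant at its lowest located minimum. For the whole step it yields a reaction energy of 18.4 kcal/mol at B3LYP-D3(BJ)/6-31G(d)//B3LYP-D3(BJ)/def2-SVP in the gas phase, in electronic energy, between the separate, relaxed molecules of the two sides. In electronic energy in the gas phase, the change from B3LYP-D3(BJ)/def2-SVP to B3LYP-D3(BJ)/6-31G(d)//B3LYP-D3(BJ)/def2-SVP moves the barrier, counted from the reactant at its lowest located minimum, by 0.5 kcal/mol: the two values count as about the same.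

Two further levels differ from each other in basis set alone. Of these, ωB97X-D/def2-SVP uses the basis set of the geometry's level. The saddle point there comes to a 46.7 kcal/mol barrier at ωB97X-D/def2-SVP//B3LYP-D3(BJ)/def2-SVP in the gas phase, in electronic energy, above the reactant at its lowest located minimum. The two sides of the step stand apart by a reaction energy of 16.2 kcal/mol at ωB97X-D/def2-SVP//B3LYP-D3(BJ)/def2-SVP in the gas phase, in electronic energy, between the separate, relaxed molecules of the two sides. In electronic energy in the gas phase, the change from B3LYP-D3(BJ)/def2-SVP to ωB97X-D/def2-SVP//B3LYP-D3(BJ)/def2-SVP raises the barrier, counted from the reactant at its lowest located minimum, by 7.5 kcal/mol.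

The partner of that level is ωB97X-D/6-311+G(d,p). Here the calculation arrives at a 43.1 kcal/mol barrier at ωB97X-D/6-311+G(d,p)//B3LYP-D3(BJ)/def2-SVP in the gas phase, in electronic energy, above the reactant at its lowest located minimum. The whole step carries a reaction energy of 13.1 kcal/mol at ωB97X-D/6-311+G(d,p)//B3LYP-D3(BJ)/def2-SVP in the gas phase, in electronic energy, between the separate, relaxed molecules of the two sides. In electronic energy in the gas phase, the change from B3LYP-D3(BJ)/def2-SVP to ωB97X-D/6-311+G(d,p)//B3LYP-D3(BJ)/def2-SVP raises the barrier, counted from the reactant at its lowest located minimum, by 3.9 kcal/mol.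

Another method and another basis set enter with ωB97M-V/def2-TZVP. The same saddle point then stands at a 47.2 kcal/mol barrier at ωB97M-V/def2-TZVP//B3LYP-D3(BJ)/def2-SVP in the gas phase, in electronic energy, above the reactant at its lowest located minimum. For the two sides the single points yield a reaction energy of 14.5 kcal/mol at ωB97M-V/def2-TZVP//B3LYP-D3(BJ)/def2-SVP in the gas phase, in electronic energy, between the separate, relaxed molecules of the two sides. In electronic energy in the gas phase, the change from B3LYP-D3(BJ)/def2-SVP to ωB97M-V/def2-TZVP//B3LYP-D3(BJ)/def2-SVP raises the barrier, counted from the reactant at its lowest located minimum, by 8.0 kcal/mol.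

The remaining level, M06-2X/6-31G(d), shares its basis set with B3LYP-D3(BJ)/6-31G(d). The saddle point comes to a 51.2 kcal/mol barrier at M06-2X/6-31G(d)//B3LYP-D3(BJ)/def2-SVP in the gas phase, in electronic energy, above the reactant at its lowest located minimum. The step as a whole carries a reaction energy of 21.9 kcal/mol at M06-2X/6-31G(d)//B3LYP-D3(BJ)/def2-SVP in the gas phase, in electronic energy, between the separate, relaxed molecules of the two sides. In electronic energy in the gas phase, the change from B3LYP-D3(BJ)/def2-SVP to M06-2X/6-31G(d)//B3LYP-D3(BJ)/def2-SVP raises the barrier, counted from the reactant at its lowest located minimum, by 12.0 kcal/mol.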